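`C[Si](C)(C)/[CH:4]=[CH:6]/[CH2:1][B:5](Cl)Cl>>C[Si](C)(C)[C@H:4]([CH:6]=[CH2:1])[B:5](Cl)Cl`

`COC(=O)c1ccc(/[CH:4]=[CH:6]/[CH2:1][B:5](Cl)Cl)cc1>>COC(=O)c1ccc([C@H:4]([CH:6]=[CH2:1])[B:5](Cl)Cl)cc1`

Each of the two reactions drawn here, read from left to right, is a 1,3-borotropic shift of an allylboron compound.

Both reactions share one working part: a three-carbon allyl chain, C1, C6 and C4, with a boron atom, B5, that carries two chlorines and sits on the methylene end, C1. In each starting molecule C4 and C6 are joined by a double bond, C1 is a plain methylene on C6, and C4 bears one hydrogen and one further group. The change is the same in both members: the boron trades one end of the chain for the other. B5-C4 forms and B5-C1 breaks. C6-C4 drops to a single bond and C1-C6 rises to a double bond. The two chlorines stay on boron.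

The one thing that differs is the group on C4. In the trimethylsilyl member it is a silicon atom bonded directly to C4 and carrying three methyl groups. In the 4-(methoxycarbonyl)phenyl member it is a benzene ring bonded to C4 through one ring carbon, with a methyl ester on the ring carbon opposite. Either way, the group is attached to the carbon that gains the bond to boron, and in the 4-(methoxycarbonyl)phenyl member the ester lies further off, across the ring.

Each product has a vinyl group, C6 and C1, with C1 now a terminal methylene. C4 is drawn as a stereocentre holding hydrogen, the vinyl group, the boron and the group from the start. The product of the trimethylsilyl member thus has silicon and boron on one carbon; that of the 4-(methoxycarbonyl)phenyl member has the aryl ring and boron on one carbon.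

Gaps of 1.0 kcal/mol or less are left uncalled; the numbers compared are barriers at B3LYP-D3(BJ)/def2-SVP in the gas phase; both kinds of energy rest on the geometries computed at B3LYP-D3(BJ)/def2-SVP, and the harmonic frequencies are computed there too; for either member a barrier is the height above the reactant at its lowest located minimum; for the free energies every molecule counts as an ideal gas at 1 atm and 298.15 K.

In electronic energy one finds a barrier of 21.2 kcal/mol for the trimethylsilyl member and of 26.1 kcal/mol for the 4-(methoxycarbonyl)phenyl member; the gap is 4.9 kcal/mol, and the lower barrier is the trimethylsilyl member's.

The barriers in free energy are 23.8 kcal/mol for the trimethylsilyl member and 28.1 kcal/mol for the 4-(methoxycarbonyl)phenyl member: the two lie 4.3 kcal/mol apart, and the trimethylsilyl member has the lower barrier.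

The barriers move by +2.6 kcal/mol for the trimethylsilyl member and by +2.0 kcal/mol for the 4-(methoxycarbonyl)phenyl member between electronic energy and free energy: the gap (the 4-(methoxycarbonyl)phenyl member's barrier less the trimethylsilyl member's) goes from +4.9 kcal/mol to +4.3 kcal/mol and so moves by 0.6 kcal/mol.

With 90 pairs of 91 reactions of this class counted, a single barrier moves by a median of 2.5 kcal/mol, the gap of a pair by a median of 0.6 kcal/mol, signs left aside; eight of ten gaps keep within 1.0 kcal/mol; counted over the 56 pairs whose gap is called in electronic energy: the same order in free energy in 52, the other order in none, too close to call in 4; this pair is one of those counted.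

As for a further pair of this class, the estimate of the gap in free energy is the gap in electronic energy, to within 1.0 kcal/mol in eight cases of ten; the barriers themselves move at least twice as far: 2.5 kcal/mol in the median against 0.6 kcal/mol; these numbers leave aside how near the harmonic treatment comes to the truth.

This pair's gap moves by 0.6 kcal/mol, within the 1.0 kcal/mol that eight of ten keep; the trimethylsilyl member has the lower barrier in electronic energy and in free energy alike: the order holds.

How often such an estimate holds was counted on some computed cases of the class; for further cases it may hold less often.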